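The bonds to find in `FC(F)(F)[C:7]#[N+:5][S-:9].CC(=O)[C:4]#[CH:2]>>CC(=O)[c:4]1[c:7](C(F)(F)F)[n:5][s:9][cH:2]1` are C7-C4 and S9-C2, two new bonds on the product side. The step drawn here, read from left to right, is a 1,3-dipolar cycloaddition of a nitrile sulfide to an alkyne.

On the left stands the nitrile sulfide `FC(F)(F)[C:7]#[N+:5][S-:9]`, a chain of C7, N5 and S9, with a triple bond from C7 to N5, a formal plus charge on N5 and a formal minus charge on S9. C7 carries the trifluoromethyl group. Its partner is the alkyne `CC(=O)[C:4]#[CH:2]`, a small ketone with the triple bond C4-C2 at the end of the molecule. C4 carries the acetyl group, and C2 carries one hydrogen. On the right stands one neutral molecule, `CC(=O)[c:4]1[c:7](C(F)(F)F)[n:5][s:9][cH:2]1`, with a five-membered ring of S9, N5, C7, C4 and C2. C7-C4 joins the carbon with the trifluoromethyl group to the carbon with the acetyl group, and these two groups end up on neighbouring ring atoms. S9-C2 joins the sulfur to the carbon with the hydrogen. Nothing breaks outright; what is gone is one bond from each of two triple bonds. With the ring drawn in alternating bonds, C7-N5 drops to a double bond, and C4-C2 drops to a double bond as well.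

A reaction energy is the difference between the separate, relaxed molecules of the two sides; both levels are run on one set of geometries, from B3LYP-D3(BJ)/def2-SVP; the energies are electronic, in the gas phase. From M06-2X/def2-TZVP to ωB97M-V/def2-TZVP this step's reaction energy goes from -94.5 kcal/mol to -99.7 kcal/mol; that is a shift of -5.2 kcal/mol. Over 396 counted steps of this class, shifts run from -7.8 kcal/mol to -5.9 kcal/mol in eight cases of ten, with a median of -6.8 kcal/mol; among those counted, this step lies over that span. On a further step of the class, take 6.8 kcal/mol off its reaction energy at M06-2X/def2-TZVP to estimate the one at ωB97M-V/def2-TZVP, with a margin of 1.0 kcal/mol, as far as that span reaches from the median; what the margin covers is the shift's spread among the counted steps, not the error of either level. On this step: -94.5 kcal/mol less 6.8 kcal/mol gives -101.3 kcal/mol, where ωB97M-V/def2-TZVP gives -99.7 kcal/mol; the difference, 1.6 kcal/mol, is outside the margin.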